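Two bonds are at stake in `CC(C)C[SiH2:6][CH2:2]/[CH:7]=[CH:5]/C>>CC(C)C[SiH2:6][C@H:5](C)[CH:7]=[CH2:2]`: Si6-C5 forms and Si6-C2 breaks. As drawn, from left to right, this step is a 1,3-silyl shift of an allylsilane. In the same step C2-C7 rises to a double bond and C7-C5 drops to a single bond. Silicon starts on the methylene carbon C2 and ends on C5, the carbon that carries the methyl group, and the branched alkyl group on silicon stays attached as drawn.

How high is the saddle point between these two structures? And what does "the barrier" mean for it: which kind of energy, counted from which starting point?

What follows is electronic energy at ωB97M-V/def2-TZVP on geometries from B3LYP-D3(BJ)/def2-SVP in the gas phase wherever nothing else is named, with each barrier counted from the reactant at its lowest located minimum. Taken that way, the step faces a 49.9 kcal/mol barrier in electronic energy above the reactant at its lowest located minimum at ωB97M-V/def2-TZVP//B3LYP-D3(BJ)/def2-SVP in the gas phase. This bare electronic figure is where the walk through the kinds of energy starts.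

With zero-point energy included, the calculation arrives at a 49.0 kcal/mol barrier in electronic energy with zero-point energy above the reactant at its lowest located minimum at ωB97M-V/def2-TZVP//B3LYP-D3(BJ)/def2-SVP in the gas phase. Going from electronic energy to electronic energy with zero-point energy at B3LYP-D3(BJ)/def2-SVP in the gas phase moves the barrier, counted from the reactant at its lowest located minimum, by 0.9 kcal/mol, which counts as about the same.

The enthalpy of activation is the difference in enthalpy between the saddle point and the reactant, with the thermal heat content of both included. Its computed value here is a 48.5 kcal/mol barrier in enthalpy above the reactant at its lowest located minimum at ωB97M-V/def2-TZVP//B3LYP-D3(BJ)/def2-SVP in the gas phase. Going from electronic energy to enthalpy at B3LYP-D3(BJ)/def2-SVP in the gas phase lowers the barrier, counted from the reactant at its lowest located minimum, by 1.4 kcal/mol.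

Free energy is the next kind, and for it the step shows a 50.9 kcal/mol barrier in free energy (harmonic, 1 atm) above the reactant at its lowest located minimum at ωB97M-V/def2-TZVP//B3LYP-D3(BJ)/def2-SVP in the gas phase. The low modes can be handled in another way, and the calculation then has a 50.1 kcal/mol barrier in free energy (low modes after Grimme, 1 atm) above the reactant at its lowest located minimum at ωB97M-V/def2-TZVP//B3LYP-D3(BJ)/def2-SVP in the gas phase. Going from electronic energy to free energy (low modes after Grimme, 1 atm) at B3LYP-D3(BJ)/def2-SVP in the gas phase moves the barrier, counted from the reactant at its lowest located minimum, by 0.2 kcal/mol, which counts as about the same.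

The standard state is the last setting to vary. Taken at the other standard state, the harmonic treatment comes to a 50.9 kcal/mol barrier in free energy (harmonic, 1 M) above the reactant at its lowest located minimum at ωB97M-V/def2-TZVP//B3LYP-D3(BJ)/def2-SVP in the gas phase. The low-mode treatment at that state comes to a 50.1 kcal/mol barrier in free energy (low modes after Grimme, 1 M) above the reactant at its lowest located minimum at ωB97M-V/def2-TZVP//B3LYP-D3(BJ)/def2-SVP in the gas phase.

What happens to the count if it starts elsewhere? The minimum at the reactant end of the path is a starting point of its own. The step then carries a 48.6 kcal/mol barrier in electronic energy above the minimum at the reactant end of the path at ωB97M-V/def2-TZVP//B3LYP-D3(BJ)/def2-SVP in the gas phase.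

Where does the step lead? The path has a 3.1 kcal/mol reaction energy in electronic energy between the minima at the two ends of the path at ωB97M-V/def2-TZVP//B3LYP-D3(BJ)/def2-SVP in the gas phase. The path also shows a 3.4 kcal/mol reaction energy in electronic energy between the minima at the two ends of the path at B3LYP-D3(BJ)/def2-SVP in the gas phase.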